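The bonds to be made and broken between the labelled atoms are read from `C1O[C@@H:5]2[CH2:1][CH2:3][C@H:8]12>>C(O[CH:5]=[CH2:1])[CH:8]=[CH2:3]`. Two carbon-carbon bonds break and two carbon-carbon single bonds become double bonds: this step and the other members of its class, steps that start from one molecule, taken from two public data sets and computed anew, share this pattern of bonds. The sorting looks at the changing bonds and at which of them share an atom, at nothing beyond in the molecule; the members hold up to 10 non-hydrogen atoms. Here C3-C1 breaks and C5-C8 breaks, while C3-C8 rises to a double bond and C1-C5 rises to a double bond. The reactant `[CH2:3]1[CH2:1][C@H:5]2OC[C@@H:8]12` is a bicyclic ether with six ring atoms, five carbons and one oxygen. Two four-membered rings share the C5-C8 edge: a carbocycle of C1, C3, C8 and C5, and an oxetane of C5, C8, an unlabelled methylene carbon and the oxygen. C1 and C3 are methylene carbons bonded to each other, with C1 also bonded to C5 and C3 also bonded to C8. C5 and C8 are drawn as stereocentres, each with one hydrogen. C5 bears the ring oxygen directly, and C8 bears the unlabelled methylene carbon, which links it to the same oxygen. At the saddle point the reacting atoms C1, C3, C8 and C5 form a ring of four atoms. The product `[CH2:3]=[CH:8]CO[CH:5]=[CH2:1]`, allyl vinyl ether, is an open chain whose new double bonds make C1 a terminal methylene end on C5 and C3 a terminal methylene end on C8, with C5 the vinyl carbon on oxygen and C8 the inner allyl carbon. The two barriers told here count from the minimum at the reactant end of the path; in this class one molecule passes through the saddle point; all at B3LYP-D3(BJ)/def2-SVP, geometries and harmonic frequencies too, as an ideal gas at 298.15 K and 1 atm. To reach a free energy of activation the electronic barrier is corrected for zero-point energy, for thermal enthalpy and, through minus the temperature times its change, for entropy. For this step the calculation gives 77.6 kcal/mol in electronic energy and 73.8 kcal/mol in free energy: its correction is -3.8 kcal/mol. -0.6 kcal/mol is the entropy term by itself: translation and nearly all rotation of the single molecule carry through to the saddle point unchanged. 63 of this class's steps give a median correction of -3.3 kcal/mol; their middle four fifths span -5.0 kcal/mol to -1.7 kcal/mol; the step told here lies inside that range. With only the electronic barrier of a further step in hand: take off 3.3 kcal/mol, keep 1.7 kcal/mol as margin; at least four of five counted steps lay inside. The rule's answer for this step is 74.3 kcal/mol, the calculated barrier 73.8 kcal/mol; they part by 0.5 kcal/mol: inside the margin.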